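`C1[C@H]2O[C@H]2[C@H:6]1[OH:8]`

The carbon C6 carries the hydroxyl group, O8 with its hydrogen H8, and also the hydrogen H6. Its neighbours in the ring are a methylene carbon and a carbon of an epoxide. The four-membered carbon ring holds C6, the methylene carbon and both epoxide carbons, and the epoxide oxygen bridges those two epoxide carbons, so a three-membered ring is fused to the four-membered one right next to C6. The reaction as drawn is `C1[C@H]2O[C@H]2[C@H:6]1[OH:8]>>[H][H].C1[C@H]2O[C@H]2[C:6]1=[O:8]`. The two hydrogens H8 and H6 leave as a hydrogen molecule and a ring ketone remains: H8-H6 forms, C6-H6 and O8-H8 break, and O8-C6 rises to a double bond.

From these structures the forecaster argued that breaking strong bonds in a compact arrangement should be expensive, with the new bond between the hydrogens only partly formed at the saddle point. It reasoned that the mild inductive pull of the epoxide oxygen would have effects that roughly cancel. The forecaster judged the step endothermic, so the transition state should be late. The forecaster pictured H6 leaving as a hydride-like fragment toward H8, so C6-H6 should change before H8-H6. A single concerted stage through one transition state would carry the whole motion, with no intermediate.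

The level is B3LYP-D3(BJ)/def2-SVP in the gas phase and the energies are given in electronic energy, unless something else is named; a barrier is counted from the minimum at the reactant end of the path. By bond order is meant the Wiberg bond order in the IAO basis. The three bonds to watch along the path are H8-H6, C6-H6 and O8-H8: at 4% of the stretch of the path in which the bonds change the electronic energy at B3LYP-D3(BJ)/def2-SVP in the gas phase is 39.2 kcal/mol above the minimum at the reactant end of the path, with H8-H6 at 1.47 Å (bond order 0.01), C6-H6 at 1.25 Å (0.87), O8-H8 at 0.99 Å (0.76).

Where on the path does the transition state lie? The transition state comes at 44% of the stretch of the path in which the bonds change. For the top of the climb, the calculation gives a barrier of 87.6 kcal/mol in electronic energy above the minimum at the reactant end of the path at B3LYP-D3(BJ)/def2-SVP in the gas phase. Beside it stands a barrier of 90.2 kcal/mol in electronic energy above the minimum at the reactant end of the path at ωB97M-V/def2-TZVP//B3LYP-D3(BJ)/def2-SVP in the gas phase. On the height of this saddle point, the blind forecast of 83.0 kcal/mol for the barrier in electronic energy above the minimum at the reactant end of the path at B3LYP-D3(BJ)/def2-SVP in the gas phase was 4.6 kcal/mol too low. The blind forecast that the transition state would be late does not hold: judged by how far the bond changes have come, the transition state is central.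

Do the bonds change together or one after the other? The forecast that C6-H6 would change before H8-H6 along the path has the numbers leaning in its favour: they put C6-H6 ahead, though not by enough on every measure for a firm call. Bond by bond, O8-H8 is half changed at 31% of the stretch of the path in which the bonds change, while C6-H6 is half changed at 39% of that stretch, and H8-H6 is half changed at 58% of that stretch. At the transition state, H8-H6 is less advanced than O8-H8, and at the transition state, H8-H6 is less advanced than C6-H6. The blind forecast that the path would run in one stage holds: the path has a single stage.

Then the bond to watch is H8-H6, with C6-H6 and O8-H8 beside it: at 78% of the stretch of the path in which the bonds change the electronic energy at B3LYP-D3(BJ)/def2-SVP in the gas phase is 61.3 kcal/mol above the minimum at the reactant end of the path, with H8-H6 at 0.78 Å (bond order 0.74), C6-H6 at 1.75 Å (0.06), O8-H8 at 1.71 Å (0.01). At 78% of that stretch the path is not yet at its end: the energy there lies 42.8 kcal/mol above the minimum at the product end of the path. The step has a reaction energy of 18.5 kcal/mol in electronic energy between the minima at the two ends of the path at B3LYP-D3(BJ)/def2-SVP in the gas phase.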